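`Cl[C@H:7]1[CH2:2][C:6](c2ccccc2)=[N:8]1`

As drawn, C7 carries a chlorine atom and one hydrogen, and C6 carries a phenyl group; C2, the carbon between them, is a methylene group with two hydrogens and no other substituent. The reactant, `Cl[C@H:7]1[CH2:2][C:6](c2ccccc2)=[N:8]1`, is a four-membered ring of three carbons and one nitrogen, with one double bond inside the ring. Within that ring, C7 is bonded to C2 and N8, while C6 is bonded to C2 and, through the drawn double bond, to N8. N8 bears no substituent of its own. The phenyl group stands outside the ring, attached to C6 by a single bond. C7 is a stereocentre, with chlorine, hydrogen, C2 and N8 as its four neighbours. Neither structure has a formal charge.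

With its atoms labelled, the reaction is `Cl[C@H:7]1[CH2:2][C:6](c2ccccc2)=[N:8]1>>Cl/[CH:7]=[N:8]/[C:6](c1ccccc1)=[CH2:2]`. The ring opens as C2-C7 breaks. In the same step, N8-C7 rises to a double bond, C2-C6 rises to a double bond, and C6-N8 drops to a single bond. The bonds to chlorine, to the phenyl group and to the hydrogens stay as drawn.

The product, `[CH2:2]=[C:6](/[N:8]=[CH:7]/Cl)c1ccccc1`, is an open chain with the atom sequence C2, C6, N8, C7, and its one remaining ring is the phenyl group. C2 and C7, neighbours in the reactant, now stand at opposite ends of this chain. C2 is a terminal methylene group with its two hydrogens. The phenyl group stays on C6, now an interior atom of the chain. The chlorine atom and the hydrogen stay on C7, at the far end beyond the nitrogen. The stereocentre at C7 is gone, and the new double bond at that carbon is drawn in the (E) form, with chlorine and C6 on opposite sides.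

34 reactions that we have computed ourselves make up a card of this reaction's class: each, as drawn, a four-electron ring opening of a 1-azetine, each with a path that joins its two ends; all of them are computed here along the path that forms the new stereogenic double bond in the (E) form, and start from a 2-phenyl-1-azetine with a group at position 4 or a 1-azetine with a group at position 3. A barrier counts from the minimum at the reactant end of the path; all energies are electronic, at ωB97M-V/def2-TZVP//B3LYP-D3(BJ)/def2-SVP in the gas phase. Eight of ten barriers of the card lie between 27.8 kcal/mol and 36.4 kcal/mol; the median is 33.6 kcal/mol. As an estimate for a member left out, the median of the others has a mean absolute error of 2.9 kcal/mol; for 41% of the members it lies within two kcal/mol. This reaction's own estimate, made without it, is 33.8 kcal/mol. Calculated, the barrier is 33.4 kcal/mol. Against the card's middle eight tenths this barrier lies inside the span. At 0.4 kcal/mol too high, the estimate's miss is smaller than the card's mean error of 2.9 kcal/mol. At the saddle point, for C2-C7 the card's middle eight tenths run from 2.08 Å to 2.12 Å, the card's estimate is 2.10 Å, the calculated length 2.09 Å. As judged by how far its bonds have changed, the saddle point is central.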